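`c1ccc(Oc2cccc[c:2]2[N+:8]#[C-:6])cc1`

A: Start with what is drawn. Two benzene rings are linked through one oxygen atom. One ring is a plain phenyl group. In the other, the ring carbon next to the one that bears the oxygen is C2, and C2 holds an isocyano group through its nitrogen, N8.

B: And the far atom of that group?

A: That is C6, a terminal carbon with a formal negative charge, while N8 carries the formal positive charge. Here is the whole change: `c1ccc(Oc2cccc[c:2]2[N+:8]#[C-:6])cc1>>c1ccc(Oc2cccc[c:2]2[C:6]#[N:8])cc1`

B: What differs on the right-hand side?

A: C2 holds the same two atoms through C6, which makes a cyano group. N8 is now the terminal atom, and both formal charges are gone. The two atoms are joined by a triple bond on both sides as drawn. So C2-C6 forms and C2-N8 breaks.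

B: Does anything change on the oxygen side?

A: As drawn, the oxygen stays on its ring carbon, the phenyl ring stays as it is, and C2 stays in its ring. Both sides hold the same atoms, so the two structures are isomers.

As drawn, from left to right, this step is a rearrangement of an isocyanide to a nitrile.

B: So the drawing gives us one bond to form and one to break, both at C2. What is open is this: how high is the top of the path, where does it lie, and do the two bonds change together or one after the other?

A: Let us walk the path from the reactant end. For the energies, unless something else is named, an energy here is an electronic energy at B3LYP-D3(BJ)/def2-SVP in the gas phase, and a barrier is counted from the minimum at the reactant end of the path. For the bonds, bond orders are Wiberg bond orders in the IAO basis and charges are IAO charges.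

B: Take the middle of the stretch. What is there to look at?

A: Look at the two distances from C2, one to each end of the group: 50% into the stretch of the path in which the bonds change, the electronic energy at B3LYP-D3(BJ)/def2-SVP in the gas phase stands at 38.9 kcal/mol above the minimum at the reactant end of the path; C2-C6 is 1.72 Å long (bond order 0.53), C2-N8 is 1.61 Å long (0.66).

B: Now each bond on its own. Where does each one pass the midpoint of its own change?

A: C2-C6 reaches half of its change at 52% of the stretch of the path in which the bonds change, and C2-N8 reaches half of its change at 58% of that stretch. As for the overall shape, along the path the bonds change in one stage.

B: Where along the stretch is the top?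

A: In the calculation, the transition state lies at 65% of the stretch of the path in which the bonds change. Judged by how far the bond changes have come, the transition state is late.

B: And how high does it stand?

A: The transition state carries a barrier of 41.0 kcal/mol in electronic energy above the minimum at the reactant end of the path at B3LYP-D3(BJ)/def2-SVP in the gas phase. Right beside it stands a barrier of 36.3 kcal/mol in electronic energy above the minimum at the reactant end of the path at ωB97M-V/def2-TZVP//B3LYP-D3(BJ)/def2-SVP in the gas phase.

B: Go on past the top, then, to the far edge of the stretch. What do C2 and its two partners look like there?

A: The same two distances from C2 tell it: 99% into the stretch of the path in which the bonds change, the electronic energy at B3LYP-D3(BJ)/def2-SVP in the gas phase stands at 19.9 kcal/mol above the minimum at the reactant end of the path; C2-C6 is 1.48 Å long (bond order 1.00), C2-N8 is 2.22 Å long (0.05). At 99% of that stretch the path is not yet at its end: the energy there lies 40.3 kcal/mol above the minimum at the product end of the path. The step comes out with a reaction energy of -20.4 kcal/mol in electronic energy between the minima at the two ends of the path at B3LYP-D3(BJ)/def2-SVP in the gas phase.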